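Start with what sits where in `Clc1ccccc1-[c:3]1[n:11][n:4][cH:10][n:2][n:6]1.[CH:9]#[CH:8]>>Clc1ccccc1[C@@:3]12[N:11]=[N:4][C@@H:10]([N:2]=[N:6]1)[CH:8]=[CH:9]2`. C3 carries a phenyl ring with a chlorine on the ring carbon next to the point of attachment, and C10 carries a hydrogen. Each of these two ring carbons has two nitrogen neighbours: N6 and N11 at C3, N2 and N4 at C10. C9 and C8, the two ends of the triple bond, carry one hydrogen each. The step drawn here, read from left to right, is a Diels-Alder reaction of an azine with an alkyne. The new bonds are C3-C9 and C10-C8, and they span the six-membered ring from one carbon to the opposite one. C3-N6, C3-N11, N2-C10 and N4-C10 drop to single bonds, C9-C8 drops from a triple to a double bond, and N6-N2 and N11-N4 rise to double bonds. The product is bicyclic, with C3 and C10 as bridgeheads and three bridges: N11 with N4, N6 with N2, C9 with C8.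

What has to be known before any energy can be trusted? The saddle point and the minima on both sides were optimised at B3LYP-D3(BJ)/def2-SVP, and every other level named from here on is a single-point energy on those structures. The level is B3LYP-D3(BJ)/def2-SVP in the gas phase, the energies are given in electronic energy and a barrier is counted from the separated molecules, unless something else is named. How high is the barrier at the level of the geometry? The calculation arrives at an 11.2 kcal/mol barrier above the separated molecules, in electronic energy at B3LYP-D3(BJ)/def2-SVP in the gas phase. How much of that number stays when the level changes? The first check is a second basis set on the same structures. That check returns a 14.4 kcal/mol barrier above the separated molecules, in electronic energy at B3LYP-D3(BJ)/def2-TZVP//B3LYP-D3(BJ)/def2-SVP in the gas phase. The next check is another functional on the basis set of the geometry. It returns a 15.1 kcal/mol barrier above the separated molecules, in electronic energy at ωB97X-D/def2-SVP//B3LYP-D3(BJ)/def2-SVP in the gas phase. The last check changes functional and basis set at once. Here the step shows an 11.9 kcal/mol barrier above the separated molecules, in electronic energy at M06-2X/6-31G(d)//B3LYP-D3(BJ)/def2-SVP in the gas phase.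

What about the far side of the saddle point: how much energy separates the product from the reactants? The step shows a reaction energy that comes to -42.7 kcal/mol between the separate, relaxed molecules of the two sides, in electronic energy at B3LYP-D3(BJ)/def2-SVP in the gas phase. The second basis set brings a reaction energy that comes to -37.8 kcal/mol between the separate, relaxed molecules of the two sides, in electronic energy at B3LYP-D3(BJ)/def2-TZVP//B3LYP-D3(BJ)/def2-SVP in the gas phase. The other functional brings a reaction energy that comes to -44.5 kcal/mol between the separate, relaxed molecules of the two sides, in electronic energy at ωB97X-D/def2-SVP//B3LYP-D3(BJ)/def2-SVP in the gas phase. The last check brings a reaction energy that comes to -45.8 kcal/mol between the separate, relaxed molecules of the two sides, in electronic energy at M06-2X/6-31G(d)//B3LYP-D3(BJ)/def2-SVP in the gas phase.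

How far, then, does each barrier lie from the value at the geometry's own level? For the second basis set, set against B3LYP-D3(BJ)/def2-SVP, B3LYP-D3(BJ)/def2-TZVP//B3LYP-D3(BJ)/def2-SVP raises the barrier, counted from the separated molecules, by 3.2 kcal/mol; both barriers are in electronic energy in the gas phase. For the other functional, set against B3LYP-D3(BJ)/def2-SVP, ωB97X-D/def2-SVP//B3LYP-D3(BJ)/def2-SVP raises the barrier, counted from the separated molecules, by 3.9 kcal/mol; both barriers are in electronic energy in the gas phase. For the last check, set against B3LYP-D3(BJ)/def2-SVP, M06-2X/6-31G(d)//B3LYP-D3(BJ)/def2-SVP moves the barrier, counted from the separated molecules, by 0.7 kcal/mol: the two values count as about the same; both barriers are in electronic energy in the gas phase.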